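`C=[C:8]1[N:9]([C:5](N)=O)[CH2:6]1`

An aminocarbonyl group sits on the ring nitrogen N9, and an exocyclic methylene sits on the neighbouring ring carbon C8, in the reaction `C=[C:8]1[N:9]([C:5](N)=O)[CH2:6]1>>C=[C:8]=[N:9][CH2:6][C:5](N)=O`. What changes in this step is this: a carbon-carbon bond forms, a carbon-carbon bond breaks, a carbon-nitrogen bond breaks and a carbon-nitrogen single bond becomes a double bond; the class of this step holds steps that start from one molecule, taken from two public data sets and computed anew, that share one pattern of such changes with it. Membership goes by the changing bonds and by which of them share an atom, not by what else the molecule bears; the largest member has 10 non-hydrogen atoms. The reactant is a methyleneaziridine: C6, C8 and N9 make up a three-membered ring, and C6 is its methylene carbon. C8 is the ring's alkene carbon, doubly bonded to a terminal methylene carbon outside the ring. N9 has three single bonds, two within the ring and the third to C5. C5 is the carbonyl carbon of the amide group, bearing its oxygen and an amino group. The ring opens at C6-C8, which breaks. N9-C5 breaks as well, and the new bond C6-C5 forms. N9-C8 rises to a double bond. At the saddle point the reacting atoms C5, C6, C8 and N9 form a ring of four atoms. The product is an open-chain ketenimine: C8 stands between two double bonds, one to the terminal methylene carbon and one to N9, N9 carries C6 as its one further substituent, and C6 now bears the amide group through C5. The two barriers are taken from the minimum at the reactant end of the path; one level serves throughout, B3LYP-D3(BJ)/def2-SVP, for geometries and harmonic frequencies too; free energies are for an ideal gas at 1 atm, 298.15 K; in this class one molecule passes through the saddle point. From electronic to Gibbs free energy a barrier adds three changes: zero-point energy, thermal enthalpy, and entropy times minus the temperature. -2.1 kcal/mol: that is the correction of this step, whose barrier is 69.5 kcal/mol in electronic energy and 67.4 kcal/mol in free energy. 151 steps of the class are counted: their median correction is -3.0 kcal/mol, and four of five run from -4.1 kcal/mol to -1.5 kcal/mol; this step's correction lies inside that range. With only the electronic barrier of a further step in hand: take off 3.0 kcal/mol, keep 1.5 kcal/mol as margin; at least four of five counted steps lay inside. 69.5 kcal/mol less 3.0 kcal/mol leaves 66.5 kcal/mol; computed: 67.4 kcal/mol; the gap, 0.9 kcal/mol, lies inside the margin.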